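What is the barrier of this step, and which number does the word barrier stand for?

In `CC(=O)OC[C:3]1=[CH:5]CCC1` the alkene carbon C3 carries the acetoxymethyl group and a ring methylene, and the alkene carbon C5 carries one hydrogen and a ring methylene. The alkene stands in a ring of five carbons. In `[CH:2]#[N+:1][NH-:8]` C2 is a terminal carbon with one hydrogen, triple-bonded to the positively charged N1, and N8 is the negatively charged nitrogen with one hydrogen. The step as drawn is `[CH:2]#[N+:1][NH-:8].CC(=O)OC[C:3]1=[CH:5]CCC1>>CC(=O)OC[C@@:3]12CCC[C@@H:5]1[NH:8][N:1]=[CH:2]2`.

The step drawn here, read from left to right, is a 1,3-dipolar cycloaddition of a nitrile imine to an alkene.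

C2-C3 and N8-C5 are the two new bonds, N1-C2 drops from a triple to a double bond, and C3-C5 drops to a single bond. The reacting atoms form a ring of five atoms in the transition state, and C3 ends as a quaternary carbon.

The forecaster reasoned that this unstabilized dipole is high in energy and that its addition should be fast. It expected a barrier above that of an unsubstituted alkene, with C2 forced onto the substituted carbon C3 and a quaternary centre being built. The forecaster argued that the fused bicycle would cost something. It expected the energetic dipole to outweigh that cost, and the step should then lie steeply downhill.

Here the level is ωB97M-V/def2-TZVP//B3LYP-D3(BJ)/def2-SVP in the gas phase, energies are told in electronic energy and a barrier is measured from the separated molecules, save where something else is named. Counted in this way, the calculation finds a barrier of 6.9 kcal/mol above the separated molecules, in electronic energy at ωB97M-V/def2-TZVP//B3LYP-D3(BJ)/def2-SVP in the gas phase. The blind forecast of 12.0 kcal/mol for the barrier in electronic energy above the separated molecules at ωB97M-V/def2-TZVP//B3LYP-D3(BJ)/def2-SVP in the gas phase came out 5.1 kcal/mol too high.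

The next kinds of energy belong to the same saddle point. The first rung of the ladder is a barrier of 8.2 kcal/mol above the separated molecules, in electronic energy with zero-point energy at ωB97M-V/def2-TZVP//B3LYP-D3(BJ)/def2-SVP in the gas phase. Enthalpy brings a barrier of 7.5 kcal/mol above the separated molecules, in enthalpy at ωB97M-V/def2-TZVP//B3LYP-D3(BJ)/def2-SVP in the gas phase.

The free energy of activation is the free-energy difference between the saddle point and its reactants, the quantity that enters the rate constant. Here the calculation arrives at a barrier of 20.2 kcal/mol above the separated molecules, in free energy (harmonic, 1 atm) at ωB97M-V/def2-TZVP//B3LYP-D3(BJ)/def2-SVP in the gas phase. The Grimme treatment of the low modes brings a barrier of 20.5 kcal/mol above the separated molecules, in free energy (low modes after Grimme, 1 atm) at ωB97M-V/def2-TZVP//B3LYP-D3(BJ)/def2-SVP in the gas phase. A change of standard state leads to a barrier of 18.3 kcal/mol above the separated molecules, in free energy (harmonic, 1 M) at ωB97M-V/def2-TZVP//B3LYP-D3(BJ)/def2-SVP in the gas phase. On that same standard state, the Grimme low modes give a barrier of 18.6 kcal/mol above the separated molecules, in free energy (low modes after Grimme, 1 M) at ωB97M-V/def2-TZVP//B3LYP-D3(BJ)/def2-SVP in the gas phase.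

The count can also start from the complex that the two partners form, the minimum at the reactant end of the path. The climb from that minimum is a barrier of 11.3 kcal/mol above the complex of the two partners, in electronic energy at ωB97M-V/def2-TZVP//B3LYP-D3(BJ)/def2-SVP in the gas phase. Its free-energy counterpart is a barrier of 15.4 kcal/mol above the complex of the two partners, in free energy (harmonic, 1 M) at ωB97M-V/def2-TZVP//B3LYP-D3(BJ)/def2-SVP in the gas phase.

Now for where the step leads. The path ends with a reaction energy that comes to -64.5 kcal/mol between the minima at the two ends of the path, in electronic energy at ωB97M-V/def2-TZVP//B3LYP-D3(BJ)/def2-SVP in the gas phase. The same two minima show a reaction energy that comes to -58.2 kcal/mol between the minima at the two ends of the path, in electronic energy at B3LYP-D3(BJ)/def2-SVP in the gas phase. The step also has a reaction energy that comes to -69.0 kcal/mol between the separate, relaxed molecules of the two sides, in electronic energy at ωB97M-V/def2-TZVP//B3LYP-D3(BJ)/def2-SVP in the gas phase. The blind forecast of -50.0 kcal/mol for the reaction energy in electronic energy between the separate, relaxed molecules of the two sides at ωB97M-V/def2-TZVP//B3LYP-D3(BJ)/def2-SVP in the gas phase came out 19.0 kcal/mol too high.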